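The bonds to be made and broken carry their labels in the reaction as drawn: `FC(F)[C:9]#[N+:8][S-:6].C1CC[C:7](=[O:2])C1>>FC(F)[C:9]1=[N:8][S:6][C:7]2(CCCC2)[O:2]1`. The step drawn here, read from left to right, is a 1,3-dipolar cycloaddition of a nitrile sulfide to a carbonyl group. The nitrile sulfide carries a difluoromethyl group on C9; C9 is triply bonded to N8, which bears the formal positive charge, and N8 is singly bonded to S6, which bears the formal negative charge. Its partner is cyclopentanone, in which the carbonyl carbon C7, a member of the five-carbon ring, is doubly bonded to O2. Two bonds form: C9-O2 joins the carbonyl oxygen to the nitrile carbon, and S6-C7 joins the sulfur to the carbonyl carbon. No bond breaks outright. O2-C7 drops to a single bond, and C9-N8, a triple bond on the left, is a double bond on the right. The new ring has five members, O2, C9, N8, S6 and C7, and the product bears no formal charge. C7, the spiro atom shared by both rings, is bonded to O2, S6 and two methylene carbons. A barrier is counted from the separated molecules; all barriers rest on electronic energies from B3LYP-D3(BJ)/def2-SVP; a solvent model enters by single points alone, on the geometries optimised in the gas phase. The barrier of this step is 3.5 kcal/mol in the gas phase, 7.9 kcal/mol in a conductor-like polarizable continuum model of acetonitrile; that makes a shift of +4.4 kcal/mol. With 49 steps of this class counted, the same change of medium shifts the barrier by +3.8 kcal/mol in the median, and by +2.1 kcal/mol to +5.4 kcal/mol in eight of ten; this step, itself counted, lies within that span. Turning to a further step of this class, add 3.8 kcal/mol to the value in the gas phase, and the result estimates that step's barrier in the conductor-like model of acetonitrile; that estimate has a margin of 1.7 kcal/mol, the farthest that the span runs from its median; that margin is on the change of medium alone. Worked through for this step, 3.5 kcal/mol plus 3.8 kcal/mol equals 7.3 kcal/mol; in the conductor-like model of acetonitrile the calculation finds 7.9 kcal/mol, a distance of 0.6 kcal/mol, inside the margin; without the 3.8 kcal/mol of the rule the gap is 4.4 kcal/mol.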